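`[RhH2+:4]<-1<-2(<-[CH:5](=[CH2:2]2)[C@@H](c2ccccc2)C2=C(OC3(CCOCC3)CC2=O)[OH:6])(<-[OH:7]C)<-[P:8](C)(C)CC[P:3]1(C)C`

Both sides of this step keep Rh4, the hydride that stays on it, the phenyl group and the enol ring carrying O6, and you asked what H4 does against that frame. Here is the step, start to end: `[RhH2+:4]<-1<-2(<-[CH:5](=[CH2:2]2)[C@@H](c2ccccc2)C2=C(OC3(CCOCC3)CC2=O)[OH:6])(<-[OH:7]C)<-[P:8](C)(C)CC[P:3]1(C)C>>[RhH+:4]<-1([C@H:5]([CH3:2])[C@@H](c2ccccc2)C2=C(OC3(CCOCC3)CC2=O)[OH:6])(<-[P:3](CC[P:8]1(C)C)(C)C)<-[OH:7]C`

As drawn, the step is an insertion of an alkene into one rhodium-hydrogen bond of a cationic dihydride. An arrow shows a ligand atom that lends electrons to the metal, and neighbouring carbons with arrows are held side-on as one unit. The source of the energies and geometries is a neural network potential, OrbMol v2. On Rh4 sit H4, the other hydride and the alkene C5-C2, held side-on. The ligands on Rh4 at the start include bis(dimethylphosphino)ethane and methanol. The complex is a cation with one charge, computed without a counterion. At the start the alkene is already lined up with the bond from Rh4 to H4.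

The forecaster saw the drawing, the kind of step and a note on the starting form, and no number. The forecaster took the metal for an electron-poor cationic rhodium centre that held its alkene weakly, primed to insert with little reorganisation, and looked for a small barrier. H4 was to go to the unhindered terminal carbon C2 while the metal kept C5, and the crowding at that homobenzylic carbon seemed likely to raise the barrier a little and trim the driving force. The enol hydroxyl and the methanol seemed to offer hydrogen bonds that would persist and mostly cancel. Trading a weak side-on hold and a metal-hydrogen bond for strong carbon-hydrogen and metal-carbon sigma bonds promised a moderately downhill step, with the unsaturated product eased by an agostic or oxygen contact. The saddle point looked early, with the metal-hydrogen bond stretched only modestly as H4 stayed near the metal.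

Now for the calculation, and first what stands behind its energies. OrbMol v2 was fitted to ωB97M-V/def2-TZVPD, and a small network taught at this level on like steps corrected the electronic energies. Electronic energies hold no zero-point energy, while a hydrogen moves in this step. Counting starts at the starting minimum, in gas-phase electronic energy. From there the path crosses a saddle point 2.9 kcal/mol above the start. The barrier is that of one initial conformer. The forecast of 8.0 kcal/mol for the barrier proved 5.1 kcal/mol too high. The step ends 2.4 kcal/mol below its start, and the guess of -11.0 kcal/mol for the end minus the start proved 8.6 kcal/mol too low. That crest also gives an activation barrier of 5.3 kcal/mol for the way back. In one direction, forward or back, the barrier is near the error of the method.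

Now follow the atoms that move. C2-H4 forms, and Rh4-H4 and Rh4-C2 pass into an agostic contact. At the transition state Rh4-H4 stands at 1.62 Å; it is 1.58 Å before the step and 1.84 Å after the step, and the guess for Rh4-H4 at the saddle point, 1.67 Å, came out 0.05 Å too long. Rh4-C2 runs from 2.26 Å before the step to 2.25 Å in the transition structure and to 2.32 Å after the step. Before the step C5-C2 is 1.38 Å, at the transition state 1.42 Å, after the step 1.49 Å. The angle C5-Rh4-H4 runs from about 100° through about 85° in the transition structure to 70°. After the step C2-H4 comes to 1.19 Å. The saddle-point length of C2-H4 is left out, as the method fixes it less well. At the end of the drawn step, C5 is bonded to Rh4 and C2 has become a methyl group. It is not drawn, but at the end H4 and C2 are still held by Rh4, an agostic contact. The rest of the metal's surroundings moves as well. Rh4-C5 goes from 2.16 Å in the transition structure to 2.07 Å after the step. Rh4-P3 moves from 2.37 Å before the step to 2.33 Å at the saddle and to 2.24 Å after the step, and Rh4-P8 moves from 2.26 Å before the step to 2.30 Å at the saddle point and to 2.36 Å after the step. The contact H7···O6 is 2.0 Å at all three points. Forms with the ligands rearranged were not computed. Only this step of the cycle was calculated.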